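What are the barrier, the lengths of the two forming bonds at the transition state and the position of that transition state for the step `CCC[C:2]#[N+:8][S-:9].COC[CH:6]=[CH2:3]>>CCC[C:2]1=[N:8][S:9][C@H:6](COC)[CH2:3]1`?

The forecaster pictured a linear dipole whose nitrile carbon C2 would carry electrophilic character. The step drawn here, read from left to right, is a 1,3-dipolar cycloaddition of a nitrile sulfide to an alkene. Partner A is `CCC[C:2]#[N+:8][S-:9]`, which bears C2, N8 and S9, and partner B is `[CH2:3]=[CH:6]COC`, which bears C3 and C6. In partner A, C2 is bonded to N8, N8 is bonded to S9, and the propyl chain stands on C2. In partner B, C3 and C6 are joined by the double bond, C3 is the unsubstituted end, and the methoxymethyl group stands on C6. From the drawing, C2-C3 forms and S9-C6 forms, while C3-C6 drops to a single bond and C2-N8 drops from a triple to a double bond. The product `CCCC1=NS[C@H](COC)C1` holds a five-membered ring.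

The forecaster judged the alkene to be essentially unactivated, since the methoxymethyl group would donate only weakly through its saturated carbon. The forecaster reasoned that nitrile sulfides should be among the more reactive nitrile-type dipoles, with high-lying sulfur lone pairs and a small frontier gap. The forecaster inferred its blind figure for the barrier from these points. The forecaster expected C2-C3 to be the shorter of the two partial bonds. It reasoned that S9-C6 would be the longer one because sulfur bonds should be long by nature and because C6 would carry the substituent. The forecaster concluded that both partial bonds would still stand far from their final lengths. It expected a strongly exothermic step, and it judged that the transition state should be early.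

Now to the calculation, taking the geometry of the saddle point, then its energy, then the progress of its bonds. The path has a single stage, and the saddle point on it has a single imaginary frequency of 344i cm-1. Of the stretching of the two forming bonds in the imaginary mode, C2-C3 makes up 83%, and of the stretching of the two forming bonds in the imaginary mode, S9-C6 makes up 17%.

The carbon-carbon contact comes next. The optimised geometry has a C2-C3 distance of 2.23 Å at the transition state. The forecast of 2.20 Å for C2-C3 is 0.03 Å shorter than the calculated value and counts as a hit. This new bond ends at a C2-C3 distance of 1.52 Å at the product end of the path.

On the sulfur side, the saddle point has an S9-C6 distance of 2.80 Å at the transition state. The forecast of 2.60 Å for S9-C6 is 0.20 Å shorter than the calculated value. The new bond to sulfur ends at an S9-C6 distance of 1.86 Å at the product end of the path.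

The energies are the next question. Barriers are counted from the complex of the two partners; unless something else is named they are given in electronic energy, in the gas phase, at ωB97M-V/def2-TZVP//B3LYP-D3(BJ)/def2-SVP. For the step as a whole, the calculation gives a reaction energy in electronic energy between the minima at the two ends of the path at ωB97M-V/def2-TZVP//B3LYP-D3(BJ)/def2-SVP in the gas phase that comes to -44.8 kcal/mol. Reshaping the two partners has its price: the electronic distortion energy of partner A at B3LYP-D3(BJ)/def2-SVP in the gas phase, 13.3 kcal/mol, is larger than that of partner B, 6.2 kcal/mol. Against that stands an electronic interaction energy of -15.5 kcal/mol between the two distorted partners at the transition state at B3LYP-D3(BJ)/def2-SVP in the gas phase. On the frontier orbitals, the gap from the HOMO of partner B to the LUMO of partner A at B3LYP-D3(BJ)/def2-SVP, 6.8 eV, is larger than the gap from the HOMO of partner A to the LUMO of partner B at B3LYP-D3(BJ)/def2-SVP, 5.9 eV. A first figure for the climb is a barrier in electronic energy above the separated molecules at B3LYP-D3(BJ)/def2-SVP in the gas phase that comes to 4.1 kcal/mol. The figure that the question asks for is a barrier in electronic energy above the complex of the two partners at ωB97M-V/def2-TZVP//B3LYP-D3(BJ)/def2-SVP in the gas phase that comes to 16.3 kcal/mol. The blind forecast of 11.0 kcal/mol for the barrier in electronic energy above the complex of the two partners at ωB97M-V/def2-TZVP//B3LYP-D3(BJ)/def2-SVP in the gas phase lies 5.3 kcal/mol under the calculated value.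

How far have the bonds come at this point? The charges are IAO charges and the bond orders are of Wiberg's kind, in the IAO basis, at B3LYP-D3(BJ)/def2-SVP. Of the two forming bonds, the bond order of C2-C3 at the transition state, 0.28, and that of S9-C6, 0.23, are about the same. C2-C3 has covered 28% of the way to its product bond order at the transition state, and S9-C6 has covered 24% of the way to its product bond order. The two bonds inside the partners carry a bond order of 2.20 for C2-N8 and a bond order of 1.67 for C3-C6. The two forming bonds have made 26% of their change in bond order on average. The saddle point also has a synchronicity of 0.93 at the transition state. The blind forecast that the transition state would be early holds: the saddle point is early.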